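`C=[CH:4]/[C:9]([OH:3])=[CH:1]/N`

The reactant is an open chain of four carbons: C9 bears a hydroxyl group through O3, C1 bears an amino group and one hydrogen, and C4, the inner carbon of a vinyl group, is attached to C9: `C=[CH:4]/[C:9]([OH:3])=[CH:1]/N>>[H]/[O+:3]=[C-:9]/[CH:1](N)[CH:4]=C`. This step is classed by the bonds that change in it: a carbon-carbon bond forms, a carbon-carbon bond breaks, a carbon-oxygen single bond becomes a double bond and a carbon-carbon double bond becomes a single bond; the other members are steps that start from one molecule, taken from a public data set and computed anew, that share this pattern. For the class it counts which bonds change and which of them share an atom, nothing else in the molecule; no member has more than 10 non-hydrogen atoms. The double bond between C9 and C1 carries the oxygen at one end and the nitrogen at the other. C4 is a neighbour of C9 and stands two bonds from C1, and its own double bond runs to a terminal methylene carbon that bears no label. The vinyl group is the part that shifts: C1-C4 forms, C9-C4 breaks, and the group passes from C9 to the adjacent carbon C1 in the same step. At the saddle point three of the four labelled atoms, C1, C4 and C9, form a ring, and O3 lies outside it. C9-O3 rises to a double bond and C9-C1 drops to a single bond. The product is drawn with a formal positive charge on O3, which bears its hydrogen, and a formal negative charge on C9, whose two neighbours are O3 and C1. C1 is now a saturated carbon bearing the amino group, the vinyl group, C9 and one hydrogen. Gas phase, electronic energies, barriers from the minimum at the reactant end of the path; the geometries come from B3LYP-D3(BJ)/def2-SVP. 64.0 kcal/mol at M06-2X/def2-TZVP, 63.1 kcal/mol at ωB97M-V/def2-TZVP: this step's barrier moves by -0.9 kcal/mol between the two. The 73 steps of its class computed alike show -1.0 kcal/mol in the median for that change, eight of ten between -1.7 kcal/mol and 0.0 kcal/mol: this step lies inside that span. For a next step computed alike expect the barrier at ωB97M-V/def2-TZVP within 1.0 kcal/mol of its barrier at M06-2X/def2-TZVP plus the class's median: in the class itself that held for eight of ten or more of the steps. With nothing added this step's barriers at M06-2X/def2-TZVP and at ωB97M-V/def2-TZVP lie 0.9 kcal/mol apart; once the median is added the distance is 0.1 kcal/mol (the sum: 63.0 kcal/mol): within the allowance. The 73 steps counted include this step.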